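Start at the reactant end of the path, where every bond stands as drawn, and accept from the drawing only what it shows: `COC(OC)[C@@H:3]([CH:7]=[CH2:5])[S:8][C:9]#[N:1]>>COC(OC)/[CH:3]=[CH:7]\[CH2:5][N:1]=[C:9]=[S:8]`.

As drawn, from left to right, this step is a [3,3]-sigmatropic rearrangement of an allylic cyanate or thiocyanate to an isocyanate or isothiocyanate.

Read the left side atom by atom. C3 carries a hydrogen and three neighbours: the carbon with the two methoxy groups, C7 and S8. C7 is doubly bonded to C5, a methylene end. S8 links C3 to C9, and C9 is triply bonded to N1, which makes a cyano group on sulfur. Now the right side, checked the same way. N1 is bonded to C5, and S8 has lost its link to C3. So N1-C5 forms and S8-C3 breaks. Along the carbon chain, C3-C7 rises to a double bond and C7-C5 drops to a single bond. At the other end of the molecule, C9-S8 rises to a double bond, while N1-C9, triple on the left, is double on the right. The carbon with the two methoxy groups keeps its bonds in the drawing. The reacting atoms S8, C9, N1, C5, C7 and C3 form a ring of six atoms at the transition state.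

The drawing says which bonds differ between the two sides; it gives neither their timing nor any height. For those, two conventions are needed. Here, energies are given in electronic energy at B3LYP-D3(BJ)/def2-SVP in the gas phase, unless something else is named, and a barrier is counted from the minimum at the reactant end of the path. Further, by bond order is meant the Wiberg bond order in the IAO basis, by charge the IAO charge.

Look at N1 and C5, then at S8 and C3. What separates each pair at a point on the climb? 26% into the stretch of the path in which the bonds change, the electronic energy at B3LYP-D3(BJ)/def2-SVP in the gas phase stands at 13.6 kcal/mol above the minimum at the reactant end of the path; N1-C5 is 2.54 Å long (bond order 0.09), S8-C3 is 2.30 Å long (0.60).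

Where, then, does the transition state lie? The transition state lies at 52% of the stretch of the path in which the bonds change.

How high is that pass for S8 to leave C3 and for N1 to reach C5? The calculation gives a barrier in electronic energy above the minimum at the reactant end of the path at B3LYP-D3(BJ)/def2-SVP in the gas phase that comes to 18.0 kcal/mol. Right beside it stands a barrier in electronic energy above the minimum at the reactant end of the path at ωB97M-V/def2-TZVP//B3LYP-D3(BJ)/def2-SVP in the gas phase that comes to 26.4 kcal/mol.

Which bond has come further there, S8-C3 or N1-C5? At the transition state, S8-C3 is further along than N1-C5.

And how far have the two of them come by bond order? The two forming and breaking bonds have made 48% of their change in bond order at the transition state, on average: by that measure (under 40% early, over 60% late) it is central; where it lies on the way, in per cent of the stretch, is another measure.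

The path runs in one stage.

Do S8-C3 and N1-C5 change together, or one after the other? Along the path N1-C5 lags behind S8-C3.

At which place in the stretch does each of them reach its midpoint? S8-C3 is half changed at 39% of the stretch of the path in which the bonds change, and N1-C5 is half changed at 64% of that stretch.

What is left of S8-C3, and how long is N1-C5, at the closing point of the stretch? 97% into the stretch of the path in which the bonds change, the electronic energy at B3LYP-D3(BJ)/def2-SVP in the gas phase stands at 0.9 kcal/mol above the minimum at the reactant end of the path; N1-C5 is 1.51 Å long (bond order 0.90), S8-C3 is 3.03 Å long (0.03).

At 97% of that stretch the path is not yet at its end: the energy there lies 12.3 kcal/mol above the minimum at the product end of the path. For the whole step the calculation finds a reaction energy of -11.4 kcal/mol in electronic energy between the minima at the two ends of the path at B3LYP-D3(BJ)/def2-SVP in the gas phase. On the same geometries the more reliable ωB97M-V/def2-TZVP gives this step a reaction energy of -3.4 kcal/mol.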